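`CO[B:5](OC)[CH2:1][C:8](c1ccc(Br)cc1)=[O:9]`

B5-O9 has to form and B5-C1 has to break in the step drawn as `CO[B:5](OC)[CH2:1][C:8](c1ccc(Br)cc1)=[O:9]>>CO[B:5](OC)[O:9][C:8](c1ccc(Br)cc1)=[CH2:1]`. As drawn, from left to right, this step is a 1,3-shift of boron from carbon to oxygen in an alpha-boryl ketone. In the drawn reactant, B5 carries two methoxy groups and C1; C1 is joined to C8, and C8 bears O9 and the bromophenyl ring. Boron therefore moves across a chain of three atoms, C1, C8 and O9. C1-C8 rises to a double bond and C8-O9 drops to a single bond in the drawn product.

How high is the barrier at the saddle point between these two ends? Does one figure answer that, or several, and how far apart do they stand once the kind of energy and the level change?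

Energies are given in electronic energy at ωB97M-V/def2-TZVP//B3LYP-D3(BJ)/def2-SVP in the gas phase, unless something else is named, and a barrier is counted from the minimum at the reactant end of the path. The climb to the saddle point comes out as a barrier in electronic energy above the minimum at the reactant end of the path at ωB97M-V/def2-TZVP//B3LYP-D3(BJ)/def2-SVP in the gas phase that comes to 26.7 kcal/mol. Including the vibrational zero point brings a barrier in electronic energy with zero-point energy above the minimum at the reactant end of the path at ωB97M-V/def2-TZVP//B3LYP-D3(BJ)/def2-SVP in the gas phase that comes to 24.7 kcal/mol. Enthalpy is the next kind, with a barrier in enthalpy above the minimum at the reactant end of the path at ωB97M-V/def2-TZVP//B3LYP-D3(BJ)/def2-SVP in the gas phase that comes to 24.5 kcal/mol. Free energy follows, and the calculation has a barrier in free energy (harmonic, 1 atm) above the minimum at the reactant end of the path at ωB97M-V/def2-TZVP//B3LYP-D3(BJ)/def2-SVP in the gas phase that comes to 25.3 kcal/mol.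

The treatment of low modes after Grimme places the entropy of each vibration between that of a harmonic oscillator and that of a free rotor, the softer the vibration, the closer to the rotor, while zero-point energy and enthalpy stay harmonic. That treatment yields a barrier in free energy (low modes after Grimme, 1 atm) above the minimum at the reactant end of the path at ωB97M-V/def2-TZVP//B3LYP-D3(BJ)/def2-SVP in the gas phase that comes to 25.1 kcal/mol.

The standard state is the last variable of this kind. The harmonic treatment now comes with a barrier in free energy (harmonic, 1 M) above the minimum at the reactant end of the path at ωB97M-V/def2-TZVP//B3LYP-D3(BJ)/def2-SVP in the gas phase that comes to 25.3 kcal/mol. The low modes after Grimme come with a barrier in free energy (low modes after Grimme, 1 M) above the minimum at the reactant end of the path at ωB97M-V/def2-TZVP//B3LYP-D3(BJ)/def2-SVP in the gas phase that comes to 25.1 kcal/mol.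

The same three geometries can also be taken through other levels. With the saddle point and the minima on both sides kept as optimised at B3LYP-D3(BJ)/def2-SVP, the barrier in electronic energy above the minimum at the reactant end of the path in the gas phase comes to 28.8 kcal/mol at B3LYP-D3(BJ)/def2-SVP, 29.7 kcal/mol at B3LYP-D3(BJ)/6-31G(d), 26.3 kcal/mol at M06-2X/6-31G(d), 26.0 kcal/mol at M06-2X/def2-TZVP and 26.7 kcal/mol at ωB97M-V/def2-TZVP. Set against the geometry's own level, in electronic energy in the gas phase, the change from B3LYP-D3(BJ)/def2-SVP to B3LYP-D3(BJ)/6-31G(d)//B3LYP-D3(BJ)/def2-SVP moves the barrier, counted from the minimum at the reactant end of the path, by 0.9 kcal/mol, which counts as about the same. On the same comparison, in electronic energy in the gas phase, the change from B3LYP-D3(BJ)/def2-SVP to M06-2X/6-31G(d)//B3LYP-D3(BJ)/def2-SVP lowers the barrier, counted from the minimum at the reactant end of the path, by 2.5 kcal/mol. Likewise, in electronic energy in the gas phase, the change from B3LYP-D3(BJ)/def2-SVP to M06-2X/def2-TZVP//B3LYP-D3(BJ)/def2-SVP lowers the barrier, counted from the minimum at the reactant end of the path, by 2.8 kcal/mol.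

What remains is the product, `C=C(OB(OC)OC)c1ccc(Br)cc1`, with boron on oxygen. The path closes with a reaction energy of -9.3 kcal/mol in electronic energy between the minima at the two ends of the path at B3LYP-D3(BJ)/def2-SVP in the gas phase. The step carries a reaction energy of -9.5 kcal/mol in electronic energy between the minima at the two ends of the path at ωB97M-V/def2-TZVP//B3LYP-D3(BJ)/def2-SVP in the gas phase.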